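Two bonds have to be made in `Cl[C:2]#[N+:5][O-:4].FC(F)[C:7](C1CC1)=[O:6]>>FC(F)[C@@:7]1(C2CC2)[O:4][N:5]=[C:2](Cl)[O:6]1`, and you can name them straight from the labels: C2-O6 and O4-C7. Is anything broken outright? Look at the right-hand side: C2 stays joined to N5, N5 stays joined to O4, and O6 stays joined to C7. What gives way is bond multiplicity. O6-C7 drops to a single bond, and C2-N5, drawn triple on the left, stands double on the right. What do the two partners bring? On the left, C2 carries the chlorine and N5 carries O4, with a formal plus on N5 and a formal minus on O4. C7 carries a difluoromethyl group, a cyclopropyl ring and the doubly bonded O6. The product is a ring of five atoms: C2, N5, O4, C7 and O6. As drawn, from left to right, this step is a 1,3-dipolar cycloaddition of a nitrile oxide to a carbonyl group.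

At the saddle point the reacting atoms form a ring of five atoms. That saddle point and the minima on both sides were optimised at B3LYP-D3(BJ)/def2-SVP, and every other level you meet today is a single point on those geometries. What does each level do to the barrier? How high does the barrier stand at each one? And what energy separates the two sides? Here the level is B3LYP-D3(BJ)/def2-SVP in the gas phase, energies are told in electronic energy and a barrier is measured from the separated molecules, save where something else is named.

Take the shifts one functional at a time. Two levels keep the functional of the optimisation and swap the basis set. What does the first of them do? With B3LYP-D3(BJ)/def2-SVP as the reference, B3LYP-D3(BJ)/6-31G(d)//B3LYP-D3(BJ)/def2-SVP gives a barrier, counted from the separated molecules, that is 1.9 kcal/mol lower, in electronic energy in the gas phase. And the second? With B3LYP-D3(BJ)/def2-SVP as the reference, B3LYP-D3(BJ)/def2-TZVP//B3LYP-D3(BJ)/def2-SVP gives a barrier, counted from the separated molecules, that is 2.9 kcal/mol higher, in electronic energy in the gas phase. Next comes a new functional. With B3LYP-D3(BJ)/def2-SVP as the reference, M06-2X/6-31G(d)//B3LYP-D3(BJ)/def2-SVP gives a barrier, counted from the separated molecules, that is 2.1 kcal/mol higher, in electronic energy in the gas phase. Two levels remain, and they share a functional. With B3LYP-D3(BJ)/def2-SVP as the reference, ωB97X-D/6-311+G(d,p)//B3LYP-D3(BJ)/def2-SVP gives a barrier, counted from the separated molecules, that is 4.5 kcal/mol higher, in electronic energy in the gas phase. With B3LYP-D3(BJ)/def2-SVP as the reference, ωB97X-D/def2-SVP//B3LYP-D3(BJ)/def2-SVP gives a barrier, counted from the separated molecules, that is 3.7 kcal/mol higher, in electronic energy in the gas phase.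

Now for the barriers themselves, in the same order, starting from the level of the optimisation. The calculation gives a barrier that comes to 6.5 kcal/mol above the separated molecules, in electronic energy at B3LYP-D3(BJ)/def2-SVP in the gas phase. Next comes a barrier that comes to 4.6 kcal/mol above the separated molecules, in electronic energy at B3LYP-D3(BJ)/6-31G(d)//B3LYP-D3(BJ)/def2-SVP in the gas phase. After that you have a barrier that comes to 9.4 kcal/mol above the separated molecules, in electronic energy at B3LYP-D3(BJ)/def2-TZVP//B3LYP-D3(BJ)/def2-SVP in the gas phase. The new functional brings a barrier that comes to 8.6 kcal/mol above the separated molecules, in electronic energy at M06-2X/6-31G(d)//B3LYP-D3(BJ)/def2-SVP in the gas phase. Of the final pair, one has a barrier that comes to 11.0 kcal/mol above the separated molecules, in electronic energy at ωB97X-D/6-311+G(d,p)//B3LYP-D3(BJ)/def2-SVP in the gas phase, and the other has a barrier that comes to 10.2 kcal/mol above the separated molecules, in electronic energy at ωB97X-D/def2-SVP//B3LYP-D3(BJ)/def2-SVP in the gas phase.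

What, then, separates the two sides of the drawn reaction? Keep the same order of levels. Computed at the level of the optimisation, the step has a reaction energy of -38.9 kcal/mol between the separate, relaxed molecules of the two sides, in electronic energy at B3LYP-D3(BJ)/def2-SVP in the gas phase. Next stands a reaction energy of -43.2 kcal/mol between the separate, relaxed molecules of the two sides, in electronic energy at B3LYP-D3(BJ)/6-31G(d)//B3LYP-D3(BJ)/def2-SVP in the gas phase, and then a reaction energy of -34.0 kcal/mol between the separate, relaxed molecules of the two sides, in electronic energy at B3LYP-D3(BJ)/def2-TZVP//B3LYP-D3(BJ)/def2-SVP in the gas phase. The new functional brings a reaction energy of -52.0 kcal/mol between the separate, relaxed molecules of the two sides, in electronic energy at M06-2X/6-31G(d)//B3LYP-D3(BJ)/def2-SVP in the gas phase. The final pair has a reaction energy of -41.4 kcal/mol between the separate, relaxed molecules of the two sides, in electronic energy at ωB97X-D/6-311+G(d,p)//B3LYP-D3(BJ)/def2-SVP in the gas phase and a reaction energy of -44.3 kcal/mol between the separate, relaxed molecules of the two sides, in electronic energy at ωB97X-D/def2-SVP//B3LYP-D3(BJ)/def2-SVP in the gas phase.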